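Which bonds have to be made in `Fc1ccc(-[c:11]2[n:8][n:4][cH:9][n:6][n:5]2)cc1.[CH:3]#[CH:2]>>Fc1ccc([C@@:11]23[N:8]=[N:4][C@@H:9]([N:6]=[N:5]2)[CH:2]=[CH:3]3)cc1`, and which have to be broken? As drawn, from left to right, this step is a Diels-Alder reaction of an azine with an alkyne. Two bonds form, C11-C3 and C9-C2, and no bond is drawn as breaking outright: the other changes are changes of bond order.

Take the azine. Its ring has six atoms, four nitrogens and two carbons, and you walk it as C11, N8, N4, C9, N6, N5 and back to C11. The two carbons stand across the ring from each other, and each is bonded to two ring nitrogens. What sits on them? C11 bears a phenyl ring with a fluorine para to the point of attachment, and C9 bears a hydrogen. The alkyne has two carbons, C3 and C2, joined by a triple bond, and each of them bears one hydrogen.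

What becomes of the ring bonds? C11-N5, C11-N8, N6-C9 and N4-C9 each drop to a single bond, and N5-N6 and N8-N4 each rise to a double bond. C3-C2, a triple bond in the alkyne, is a double bond in the product.

And what is new in the product? You now have a bicyclic cage: C11 and C9 are its two bridgehead atoms, joined through three bridges of two atoms each, one of carbon and two of nitrogen. C11 now bears the fluorophenyl group, two nitrogens and C3; C9 bears its hydrogen, two nitrogens and C2.

Measured from the separated molecules, the two barriers share one level, B3LYP-D3(BJ)/def2-SVP, which also gave geometries and harmonic frequencies; each gas counts as ideal, 1 atm, 298.15 K; in this class two molecules meet at the saddle point. To the electronic barrier are added the changes in zero-point energy and thermal enthalpy and the entropy term, which is minus the temperature times the change in entropy. In electronic energy the barrier is 14.6 kcal/mol, in free energy 25.9 kcal/mol: this step's correction comes to +11.3 kcal/mol. By itself the entropy term is +11.4 kcal/mol: two molecules that moved freely are one unit at the saddle point, and that motion is now vibration. A median correction of +14.5 kcal/mol comes from 182 counted steps of the class; the range +12.5 kcal/mol to +16.4 kcal/mol covers four of five; the step told here lies under that range. For a further step of the class: its electronic barrier plus 14.5 kcal/mol, margin 2.0 kcal/mol: enough in at least four of five counted steps. Here: 14.6 kcal/mol plus 14.5 kcal/mol makes 29.1 kcal/mol, against 25.9 kcal/mol computed: 3.2 kcal/mol apart, outside the margin.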